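Two bonds have to be made in `COC(=O)[c:11]1[n:2][n:9][cH:5][n:4][n:8]1.CS[C:1]#[CH:10]>>COC(=O)[C@@:11]12[N:2]=[N:9][C@@H:5]([N:4]=[N:8]1)[CH:10]=[C:1]2SC`: C11-C1 and C5-C10. The step drawn here, read from left to right, is a Diels-Alder reaction of an azine with an alkyne. The azine `COC(=O)[c:11]1[n:2][n:9][cH:5][n:4][n:8]1` is a six-membered ring of four nitrogen atoms and two carbon atoms, with C11 and C5 opposite each other and linked through N2 and N9 on one side and through N8 and N4 on the other. C11 carries the methyl ester group and C5 carries a hydrogen. The alkyne `[CH:10]#[C:1]SC` has its triple bond between C1 and C10, with the methylthio group on C1 and a hydrogen on C10. The new bonds pair the ester-bearing C11 with the sulfur-bearing C1, and C5 with C10. C11-N2, C11-N8, N4-C5 and N9-C5 each drop to a single bond, N2-N9 and N8-N4 each rise to a double bond, and C1-C10 becomes a double bond. The product `COC(=O)[C@:11]12[N:2]=[N:9][C@H:5]([CH:10]=[C:1]1SC)[N:4]=[N:8]2` is bicyclic: its bridgeheads C11 and C5 are linked by three two-atom bridges, and each bridgehead now bears two nitrogen atoms and one alkene carbon beside its ester group or hydrogen. Measured from the separated molecules, the two barriers share one level, B3LYP-D3(BJ)/def2-SVP in the gas phase, which also gave geometries and harmonic frequencies; in this class two molecules meet at the saddle point. The energy that vibrations keep at absolute zero, the zero-point energy, differs between starting point and saddle point: that difference is added to the electronic barrier. This step shows 5.4 kcal/mol as electronic barrier and 6.5 kcal/mol with zero-point energy, hence a correction of +1.1 kcal/mol. 182 steps of the class are counted: their median correction is +1.1 kcal/mol, and four of five run from +0.8 kcal/mol to +1.5 kcal/mol; this step's correction lies inside that range. Adding 1.1 kcal/mol to the electronic barrier of each of these steps gave the one with zero-point energy to within 0.4 kcal/mol in at least four cases in five: the margin to keep. On this step the rule predicts 6.5 kcal/mol, the calculation finds 6.5 kcal/mol, 0.0 kcal/mol away, inside the margin. On the same geometries the more reliable ωB97M-V/def2-TZVP gives this step an electronic barrier of 13.4 kcal/mol.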